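`C[CH:7]=[C:3]=O.O=[C:2]=[CH:1]Cl`

The bonds to make are C7-C2 and C3-C1, and nothing has to break outright: C7-C3 drops to a single bond, and C1-C2 drops to a single bond. Two small molecules supply the atoms. One is `C[CH:7]=[C:3]=O`, a ketene with a methyl group. C7 carries that methyl group and one hydrogen, and C3 is its central carbon, with a double bond to oxygen on one side and a double bond to C7 on the other. The other molecule is `O=[C:2]=[CH:1]Cl`, a ketene with a chlorine atom. C1 carries that chlorine and one hydrogen, and C2 is its central carbon, again doubly bonded to oxygen on one side and to C1 on the other. Each molecule therefore brings a substituted end and a carbonyl end. The pairing runs head to tail, with the substituted end of each molecule joining the carbonyl end of the other.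

The product is `C[C@H:7]1[C:3](=O)[C@H:1](Cl)[C:2]1=O`. It is a four-membered ring made of carbon atoms alone, with two ketone groups on opposite corners. Going round the ring, one meets C7, C3, C1 and C2, and then C7 again. The methyl group stays on C7, which keeps its hydrogen and is now a ring carbon. The chlorine stays on C1, which also keeps its hydrogen and is now a ring carbon. These two substituted carbons face each other across the ring, and each has a ketone carbon on both sides. C3 and C2 keep their oxygens as ring ketones, and neither oxygen gains a new bond. The product as drawn has a defined configuration at C7 and at C1.

For this reaction's class there is a card, counted over 40 reactions that we computed ourselves; as drawn, each is a [2+2] cycloaddition of two ketenes to a cyclobutane-1,3-dione, and each has a path that joins its two ends; all of them pair two ketenes with at most one group each. A barrier counts from the separated molecules; all energies are electronic, at ωB97M-V/def2-TZVP//B3LYP-D3(BJ)/def2-SVP in the gas phase. The card's barriers have a median of 16.1 kcal/mol; eight of ten lie between 8.6 kcal/mol and 20.6 kcal/mol. How far such an estimate carries, the members show: left out in turn and given the median of the others, they are missed by 4.3 kcal/mol on the mean; for 25% of them the estimate lies within two kcal/mol. The card's estimate for this reaction, made without it, comes to 16.5 kcal/mol. The barrier from the calculation itself is 11.4 kcal/mol. Among the card's barriers this one lies inside the span that holds eight of ten. The estimate came out 5.1 kcal/mol too high, a miss larger than the card's mean error of 4.3 kcal/mol. At the saddle point, C7-C2 measures 1.70 Å to 1.91 Å in eight of ten of the card's reactions, 1.76 Å by the card's estimate and 1.72 Å in the calculation; C3-C1 measures 2.57 Å to 2.84 Å in eight of ten of the card's reactions, 2.71 Å by the card's estimate and 2.70 Å in the calculation. As judged by how far its bonds have changed, the saddle point is central.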